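Looking at the two structures, the forecaster thought of a four-center exchange, and it reasoned that such an exchange should be intrinsically costly. Let us put the molecules up on the board and see what that thought rests on. Partner A is `N[NH2:6]`, which bears H6 and N6, and partner B is `C=[CH:7][N:5]=O`, which bears N5 and C7. In partner B the vinyl carbon C7 carries the nitroso group through N5, and in partner A the nitrogen N6 carries H6 and an amino group. Two bonds break, C7-N5 and N6-H6, and two form, H6-C7 and N6-N5, and the products are `C=[CH2:7]` and `N[NH:6][N:5]=O`. We draw C7, N5, N6 and H6 as one ring of four atoms at the transition state.

The forecaster reasoned that the sigma orbitals in the forming ring should overlap poorly. It also thought that H6 would have to pass between two atoms that are bonding to each other's partners. Some help was expected from the nitroso group: the forecaster thought the lone pair of N6 could begin to attack an electrophilic N5. It expected the amino group to make N6 a better donor, and it thought C7 would accept the hydrogen readily. The forecaster judged that this help would lower the cost only a little, and it still expected a costly step. For the saddle point the forecaster pictured H6 already rather close to C7 and N6-N5 still long. It concluded that the forming bonds would be clearly incomplete and that the transition state would be central.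

Now we turn to the calculation, and we begin by fixing the convention on the board: unless something else is named, an energy here is an electronic energy at ωB97M-V/def2-TZVP on geometries from B3LYP-D3(BJ)/def2-SVP in the gas phase, and a barrier is counted from the separated molecules. The path runs in one stage, and the saddle point has a single imaginary frequency of 1625i cm-1. We look at what moves along that mode: H6-C7 makes up 53% of the stretching of the four forming and breaking bonds in the imaginary mode, and N6-H6 makes up 47% of the stretching of the four forming and breaking bonds in the imaginary mode.

How high is the climb? A first figure from the geometry calculation is a barrier in electronic energy above the separated molecules at B3LYP-D3(BJ)/def2-SVP in the gas phase that comes to 48.9 kcal/mol. The figure we carry forward is a barrier in electronic energy above the separated molecules at ωB97M-V/def2-TZVP//B3LYP-D3(BJ)/def2-SVP in the gas phase that comes to 65.4 kcal/mol. The blind forecast of 57.0 kcal/mol for the barrier in electronic energy above the separated molecules at ωB97M-V/def2-TZVP//B3LYP-D3(BJ)/def2-SVP in the gas phase lies 8.4 kcal/mol under the calculated value. For the exchange as a whole we write down a reaction energy in electronic energy between the separate, relaxed molecules of the two sides at ωB97M-V/def2-TZVP//B3LYP-D3(BJ)/def2-SVP in the gas phase that comes to -9.9 kcal/mol. Next we pull the two partners apart in their saddle-point shapes. The electronic distortion energy of partner B at B3LYP-D3(BJ)/def2-SVP in the gas phase, 40.8 kcal/mol, is larger than that of partner A, 31.7 kcal/mol. Their contact brings an electronic interaction energy of -23.5 kcal/mol between the two distorted partners at the transition state at B3LYP-D3(BJ)/def2-SVP in the gas phase.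

Now the ring itself, one side at a time. On the side of the departing hydrogen we have N6-H6 measuring 1.02 Å at the reactant end of the path and N6-H6 measuring 1.26 Å at the transition state. For the new bond to that hydrogen we note H6-C7 measuring 1.09 Å at the product end of the path and H6-C7 measuring 1.40 Å at the transition state. The forecast of 1.45 Å for H6-C7 is 0.05 Å longer than the calculated value and counts as a hit. Across the ring, the new bond between the nitrogens shows N6-N5 measuring 1.33 Å at the product end of the path and N6-N5 measuring 1.96 Å at the transition state. The forecast of 1.95 Å for N6-N5 is 0.01 Å shorter than the calculated value and counts as a hit. The carbon-nitrogen bond on its way out gives C7-N5 measuring 1.42 Å at the reactant end of the path and C7-N5 measuring 2.09 Å at the transition state.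

We add one more convention to the board: by bond order is meant the Wiberg bond order in the IAO basis, by charge the IAO charge, at B3LYP-D3(BJ)/def2-SVP. At the carbon that receives the hydrogen we find -0.03 e on C7 at the reactant end of the path and -0.30 e on C7 at the transition state. At the nitrogen that gives it up we find -0.46 e on N6 at the reactant end of the path and -0.30 e on N6 at the transition state.

That leaves the question of where on the path the saddle point stands. H6-C7 has made 41% of its change in bond order, and N6-N5 has made 41% of its change in bond order. N6-H6 has made 50% of its change in bond order, and C7-N5 has made 64% of its change in bond order. The four forming and breaking bonds have made 49% of their change in bond order on average, with a synchronicity of 0.89 at the transition state. The blind forecast that the transition state would be central holds: this is a central transition state.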